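`COC(=O)c1ccc([C:1]2=[C:5](Cl)[CH2:8][C:7](=[O:3])[CH2:9]2)cc1`

The reactant is a five-membered cyclic ketone. Its carbonyl carbon C7 is bonded to two methylene groups, C8 and C9. C8 is bonded to C5, which bears the chlorine. C9 is bonded to C1, which bears a benzene ring with a methyl ester group in the para position. C1 and C5 share the ring's double bond. The reaction as drawn is `COC(=O)c1ccc([C:1]2=[C:5](Cl)[CH2:8][C:7](=[O:3])[CH2:9]2)cc1>>COC(=O)c1ccc([C:1]([C:5](Cl)=[CH2:8])=[CH2:9])cc1.[C-:7]#[O+:3]`. The step drawn here, read from left to right, is a cheletropic loss of carbon monoxide from a cyclic ketone to a diene. C8-C7 and C9-C7 break, C8-C5 and C1-C9 rise to double bonds, and C1-C5 drops to a single bond, while C7 and O3 leave as carbon monoxide.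

The forecaster pictured one transition state in which both bonds to C7 would stretch in concert. The forecaster reasoned that both bonds would have to lengthen substantially before the new pi system and the carbon monoxide could develop. It expected this cost to be only partly offset by developing conjugation. The forecaster judged that the aryl group and the chlorine would affect the barrier only modestly. The forecaster reasoned that trading two single bonds for two pi bonds and the triple bond of carbon monoxide would be close to even. It expected the ring ketone to remain the more stable arrangement in electronic energy. Conjugation of the new diene with the aryl ring was expected to pull the reaction energy down without making it negative.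

What follows is electronic energy at ωB97M-V/def2-TZVP on geometries from B3LYP-D3(BJ)/def2-SVP in the gas phase wherever nothing else is named, with each barrier counted from the reactant at its lowest located minimum. The calculation gives a 58.0 kcal/mol barrier in electronic energy above the reactant at its lowest located minimum at ωB97M-V/def2-TZVP//B3LYP-D3(BJ)/def2-SVP in the gas phase. The blind forecast of 47.0 kcal/mol for the barrier in electronic energy above the reactant at its lowest located minimum at ωB97M-V/def2-TZVP//B3LYP-D3(BJ)/def2-SVP in the gas phase lies 11.0 kcal/mol under the calculated value.

Next comes a 55.3 kcal/mol barrier in electronic energy with zero-point energy above the reactant at its lowest located minimum at ωB97M-V/def2-TZVP//B3LYP-D3(BJ)/def2-SVP in the gas phase. The thermal correction then yields a 55.6 kcal/mol barrier in enthalpy above the reactant at its lowest located minimum at ωB97M-V/def2-TZVP//B3LYP-D3(BJ)/def2-SVP in the gas phase. The free energy of activation is the free-energy difference between the saddle point and the reactant, the quantity that enters the rate constant. For this step it comes to a 55.1 kcal/mol barrier in free energy (harmonic, 1 atm) above the reactant at its lowest located minimum at ωB97M-V/def2-TZVP//B3LYP-D3(BJ)/def2-SVP in the gas phase. The treatment of low modes gives a 55.1 kcal/mol barrier in free energy (low modes after Grimme, 1 atm) above the reactant at its lowest located minimum at ωB97M-V/def2-TZVP//B3LYP-D3(BJ)/def2-SVP in the gas phase. A change of standard state gives a 55.1 kcal/mol barrier in free energy (harmonic, 1 M) above the reactant at its lowest located minimum at ωB97M-V/def2-TZVP//B3LYP-D3(BJ)/def2-SVP in the gas phase, and with both changes the figure is a 55.1 kcal/mol barrier in free energy (low modes after Grimme, 1 M) above the reactant at its lowest located minimum at ωB97M-V/def2-TZVP//B3LYP-D3(BJ)/def2-SVP in the gas phase.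

The same geometries can also be passed to other levels. On the geometries optimised at B3LYP-D3(BJ)/def2-SVP, the saddle point's and those of the minima on both sides, the barrier in electronic energy above the reactant at its lowest located minimum in the gas phase comes to 57.1 kcal/mol at B3LYP-D3(BJ)/def2-SVP, 53.3 kcal/mol at B3LYP-D3(BJ)/def2-TZVP, 60.9 kcal/mol at ωB97X-D/6-311+G(d,p) and 58.0 kcal/mol at ωB97M-V/def2-TZVP. Set against B3LYP-D3(BJ)/def2-SVP, B3LYP-D3(BJ)/def2-TZVP//B3LYP-D3(BJ)/def2-SVP lowers the barrier, counted from the reactant at its lowest located minimum, by 3.8 kcal/mol, both in electronic energy in the gas phase. In a second comparison, set against B3LYP-D3(BJ)/def2-SVP, ωB97X-D/6-311+G(d,p)//B3LYP-D3(BJ)/def2-SVP raises the barrier, counted from the reactant at its lowest located minimum, by 3.8 kcal/mol, both in electronic energy in the gas phase.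

Continuum models of the surroundings come last. Going from the gas phase to a conductor-like polarizable continuum model of acetonitrile at B3LYP-D3(BJ)/def2-SVP, in electronic energy, raises the barrier, counted from the reactant at its lowest located minimum, by 2.1 kcal/mol, while going from the gas phase to the SMD (solvation model based on density) continuum model of acetonitrile at B3LYP-D3(BJ)/def2-SVP, in electronic energy, raises the barrier, counted from the reactant at its lowest located minimum, by 4.2 kcal/mol. Going from the gas phase to a conductor-like polarizable continuum model of toluene at B3LYP-D3(BJ)/def2-SVP, in electronic energy, raises the barrier, counted from the reactant at its lowest located minimum, by 1.2 kcal/mol, while going from the gas phase to the SMD (solvation model based on density) continuum model of toluene at B3LYP-D3(BJ)/def2-SVP, in electronic energy, raises the barrier, counted from the reactant at its lowest located minimum, by 3.3 kcal/mol.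

The step ends with a 24.3 kcal/mol reaction energy in electronic energy between the minima at the two ends of the path at ωB97M-V/def2-TZVP//B3LYP-D3(BJ)/def2-SVP in the gas phase. The starting level gives a 30.1 kcal/mol reaction energy in electronic energy between the minima at the two ends of the path at B3LYP-D3(BJ)/def2-SVP in the gas phase. The separated products come with a 25.7 kcal/mol reaction energy in electronic energy between the separate, relaxed molecules of the two sides at ωB97M-V/def2-TZVP//B3LYP-D3(BJ)/def2-SVP in the gas phase. The blind forecast of 14.0 kcal/mol for the reaction energy in electronic energy between the separate, relaxed molecules of the two sides at ωB97M-V/def2-TZVP//B3LYP-D3(BJ)/def2-SVP in the gas phase lies 11.7 kcal/mol under the calculated value.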